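Which groups sit on the reacting atoms? The step as drawn is `O=[C:3]([CH:4]=[N+:9]=[N-:7])[CH2:5]Oc1ccccc1>>[N:7]#[N:9].O=[C:3]=[CH:4][CH2:5]Oc1ccccc1`. On the left, C3 is a carbonyl carbon: it bears the ketone oxygen and stands between two further carbons, C4 and C5. C4 carries one hydrogen and the diazo group, with the central nitrogen N9 bound to C4 and the terminal nitrogen N7 at the outer end. The drawing places a formal positive charge on N9 and a formal negative charge on N7. C5 is a methylene carbon, and its remaining neighbour is the oxygen of a phenoxy group. The phenyl ring has six carbons, none of them labelled, and it is the same on both sides of the arrow.

What leaves? Reading across the arrow, N7 and N9 depart as a molecule of dinitrogen. C4-N9 breaks, and N9-N7 rises to a triple bond.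

What becomes of the carbon chain? On the left C5 is bound to C3, and on the right it is bound to C4. C5-C3 breaks and C5-C4 forms, which carries the phenoxymethyl group across from C3 to C4. The chain reads C4, C3, C5 on the left and C3, C4, C5 on the right. The phenoxy oxygen stays on C5 throughout.

What is left at the carbonyl carbon? C3 keeps its oxygen, and C3-C4 rises to a double bond. C3 now has two double bonds, one to oxygen and one to C4, and this makes the organic product a ketene. C4 keeps its one hydrogen. Counting over the whole arrow, one bond forms and two bonds break, and all of these changes belong to the same step.

How high is the barrier of this step?

Energies are electronic, at B3LYP-D3(BJ)/def2-SVP; the barrier is counted from the minimum at the reactant end of the path; each number in a solvent rests on single points at the gas-phase geometries and is set against the gas phase; 0.5 kcal/mol or less counts as about the same. For this rearrangement the calculation finds a barrier of 47.3 kcal/mol in the gas phase. For acetonitrile, the conductor-like model lowers the barrier by 0.3 kcal/mol; SMD raises it by 0.2 kcal/mol: both count as about the same as in the gas phase. For toluene, the conductor-like model lowers the barrier by 0.1 kcal/mol; SMD raises it by 0.9 kcal/mol: the first counts as about the same as in the gas phase. Acetonitrile and toluene leave the barrier about where the other does, 0.2 kcal/mol apart, both in the conductor-like model.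

Charges are IAO charges. The labelled atoms are the carbonyl carbon C3, the diazo carbon C4, the methylene carbon C5 and the two diazo nitrogens N9 and N7; at them C5-C4 forms, C5-C3 and C4-N9 break, C3-C4 rises to a double bond and N9-N7 rises to a triple bond. Signs aside, the labelled atoms bear 0.38 e less charge at the transition state than at the reactant end of the path. Of every 100 steps computed alike whose labelled atoms bear over 0.10 e less charge, signs aside, at the transition state, acetonitrile in the conductor-like model lowers the barrier in 31, leaves it about the same in 36 and raises it in 33: this step is one of the 36 with about the same barrier; in SMD acetonitrile leaves this step's barrier about the same. With the geometries unchanged, a better level, ωB97M-V/def2-TZVP, gives this step a gas-phase barrier of 39.7 kcal/mol.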